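`Cl[c:3]1o[cH:8][cH:1][cH:7]1.COC(=O)[CH:5]=[CH2:6]>>COC(=O)[C@@H:5]1[C@@:3]2(Cl)O[C@H:8]([CH:1]=[CH:7]2)[CH2:6]1`

`Cl[c:3]1o[cH:8][cH:1][cH:7]1.CN(C)C(=O)[CH:5]=[CH2:6]>>CN(C)C(=O)[C@H:5]1[C@:3]2(Cl)O[C@@H:8]([CH:1]=[CH:7]2)[CH2:6]1`

The pair shown is made of two reactions of a single class: from left to right as drawn, a Diels-Alder reaction each time.

A single change separates the two drawings: the group on C5, which is methoxycarbonyl in the methoxycarbonyl member and dimethylcarbamoyl in the dimethylcarbamoyl member. On the left-hand side of each reaction stand two molecules: a furan with chlorine on C3, its ring running from C3 through oxygen to C8, then C1 and C7, and an alkene with C5 and C6 as its two carbons, C6 being the methylene end. On the right-hand side stands one bicyclic molecule. Two bonds form, C3-C5 and C8-C6. They close a six-membered carbon ring of C3, C5, C6, C8, C1 and C7, with the furan oxygen as a bridge between C3 and C8. No pair of atoms loses its bond outright. C5-C6, C3-C7 and C1-C8 each drop to a single bond, and C7-C1 rises to a double bond. The changed group sits directly on C5, an atom whose bonds change, on both sides of the arrow. On the left that atom is an alkene carbon; on the right it is a ring carbon, joined by a new bond to C3, which carries the chlorine.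

The structures of reactants and products were optimised once, at B3LYP-D3(BJ)/def2-SVP, and both levels use them; two reaction energies within 1.0 kcal/mol of each other are too close to call; otherwise the more negative one is named as the lower; a reaction energy is, for both members, the difference between the separate, relaxed molecules of the two sides, left-hand side subtracted from right-hand side; what is compared throughout is the electronic reaction energy in the gas phase.

The methoxycarbonyl member has a reaction energy of -12.7 kcal/mol at B3LYP-D3(BJ)/def2-SVP, the dimethylcarbamoyl member one of -15.4 kcal/mol: the dimethylcarbamoyl member is lower in reaction energy by 2.7 kcal/mol.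

At B3LYP-D3(BJ)/def2-TZVP, -7.6 kcal/mol is computed as the reaction energy of the methoxycarbonyl member, -9.6 kcal/mol as that of the dimethylcarbamoyl member, so that the dimethylcarbamoyl member lies 2.0 kcal/mol lower.

The difference, the dimethylcarbamoyl member's reaction energy less the methoxycarbonyl member's, is what a formal exchange would cost or give: the dimethylcarbamoyl member's reaction forwards together with the methoxycarbonyl member's backwards.

Putting B3LYP-D3(BJ)/def2-TZVP in place of B3LYP-D3(BJ)/def2-SVP shifts the methoxycarbonyl member's reaction energy by +5.1 kcal/mol and the dimethylcarbamoyl member's by +5.8 kcal/mol; that takes the difference from -2.7 kcal/mol to -2.0 kcal/mol: a change of 0.7 kcal/mol.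

Within the class (3,580 counted pairs from 3,825 reactions), signs aside, the median is 7.7 kcal/mol for a reaction energy's shift and 0.4 kcal/mol for a difference's change, and 0.9 kcal/mol bounds the change in eight pairs out of ten; for the 2,304 pairs that can be ranked at B3LYP-D3(BJ)/def2-SVP, the ranking at B3LYP-D3(BJ)/def2-TZVP is the same in 2,049, reversed in 27 and too close to call in 228; that count includes this pair.

For a pair of the class that was not counted, take the difference at B3LYP-D3(BJ)/def2-TZVP to be its value at B3LYP-D3(BJ)/def2-SVP: within 0.9 kcal/mol of that value eight times out of ten; the lower member stays the lower in 2,049 of 2,304 pairs that can be ranked; the 0.4 kcal/mol of a difference compares with 7.7 kcal/mol for a reaction energy on its own: at least double; the accuracy of either level is not what these counts test.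

For this pair the rule is off by 0.7 kcal/mol, a miss within the 0.9 kcal/mol that covers eight pairs in ten; at B3LYP-D3(BJ)/def2-SVP as at B3LYP-D3(BJ)/def2-TZVP, the lower reaction energy belongs to the dimethylcarbamoyl member.

How often such an estimate holds was counted on some computed cases of the class; for further cases it may hold less often.

On the same geometries the more reliable ωB97M-V/def2-TZVP gives reaction energies of -17.0 kcal/mol for the methoxycarbonyl member and -18.9 kcal/mol for the dimethylcarbamoyl member.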